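Which bonds does this step make, and what margin belongs on a further step of its class? In `[CH2:8]=[S+:6][O-:4].C/[CH:1]=[CH:3]\c1cccc(C#N)c1>>C[C@@H:1]1[O:4][S:6][CH2:8][C@@H:3]1c1cccc(C#N)c1`, the alkene carbon C1 carries a methyl group and one hydrogen, and the alkene carbon C3 carries one hydrogen and a phenyl ring with a cyano group meta to C3. As drawn, from left to right, this step is a 1,3-dipolar cycloaddition of a sulfine (a thiocarbonyl oxide) to an alkene. In the sulfine `[CH2:8]=[S+:6][O-:4]`, the methylene end C8 is doubly bonded to S6, and S6 is singly bonded to O4; S6 bears a formal positive charge and O4 a formal negative charge. The alkene `C/[CH:1]=[CH:3]\c1cccc(C#N)c1` is drawn cis: its methyl group and its ring stand on the same side of the double bond. Two bonds form: C8-C3 joins the methylene end to the ring-bearing carbon, and O4-C1 joins the oxygen to the methyl-bearing carbon. No bond breaks. C8-S6 drops to a single bond, and C3-C1 drops to a single bond. The product `C[C@@H:1]1[O:4][S:6][CH2:8][C@@H:3]1c1cccc(C#N)c1` is one neutral molecule built on a saturated five-membered ring of C1, O4, S6, C8 and C3. C1 and C3 are stereocentres in it, each drawn with a defined configuration. A reaction energy is the difference between the separate, relaxed molecules of the two sides; the geometries come from B3LYP-D3(BJ)/def2-SVP and stay the same at both levels; electronic energies in the gas phase are used throughout. For this step the calculation gives a reaction energy of -38.3 kcal/mol at B3LYP/def2-SVP and of -46.6 kcal/mol at B3LYP-D3(BJ)/def2-SVP: a shift of -8.3 kcal/mol. Among the 512 steps counted for this class, the same change of level shifts the reaction energy by -9.6 kcal/mol in the median, by -11.6 kcal/mol to -7.4 kcal/mol in eight of ten; among those counted, this step lies inside that span. As to a further step of the class, take 9.6 kcal/mol off its reaction energy at B3LYP/def2-SVP to estimate the one at B3LYP-D3(BJ)/def2-SVP, give or take 2.2 kcal/mol, as far as that span reaches from the median; what the margin covers is the shift's spread among the counted steps, not the error of either level. This step by the rule: -38.3 kcal/mol less 9.6 kcal/mol comes to -47.9 kcal/mol, where B3LYP-D3(BJ)/def2-SVP gives -46.6 kcal/mol; the difference, 1.3 kcal/mol, is inside the margin. The def2-SVP basis is too small for the bonds of oxidised sulfur. This step's reaction energy is better taken from ωB97M-V/def2-TZVP, which on the same geometries gives -38.2 kcal/mol.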